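`NC(=O)[CH:2]=[CH2:1].Clc1ccc([C:6](=[O:7])[O:9][OH:5])cc1`

Structures as drawn, for my own later use. C2 carries the amide group, C1 is a methylene end, and C1 and C2 are joined by the double bond. On the other molecule, O5 carries H5 and is bonded to O9. O9 is bonded to C6, and C6 also carries the carbonyl oxygen O7 and the chlorophenyl ring.

The step as drawn: `NC(=O)[CH:2]=[CH2:1].Clc1ccc([C:6](=[O:7])[O:9][OH:5])cc1>>NC(=O)[C@@H:2]1[CH2:1][O:5]1.Clc1ccc([C:6]([OH:7])=[O:9])cc1`

The step drawn here, read from left to right, is an epoxidation of an alkene by a peracid (the Prilezhaev reaction).

Now the two sides against each other. C1-O5 and C2-O5 form, closing a three-membered ring in the product that holds C1, C2 and O5. O5-O9 and O5-H5 break, and H5-O7 forms. C1-C2 drops to a single bond, C6-O7 drops to a single bond, and O9-C6 rises to a double bond.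

The saddle point, with the amide carbonyl group s-trans to the reacting C1-C2 double bond, and the minima on both sides were optimised at B3LYP-D3(BJ)/def2-SVP in the gas phase. Every other level here is a single point on those structures.

Open questions: how high is the barrier at the level of the optimisation, what does the reaction energy come to there, and what is the shift at each of the other two levels?

Barriers are counted from the separated molecules; unless something else is named they are given in electronic energy, in the gas phase, at B3LYP-D3(BJ)/def2-SVP. Start with the level of the optimisation. The calculation gives a 13.0 kcal/mol barrier above the separated molecules, in electronic energy at B3LYP-D3(BJ)/def2-SVP in the gas phase. For the step as a whole it has a -49.1 kcal/mol reaction energy between the separate, relaxed molecules of the two sides, in electronic energy at B3LYP-D3(BJ)/def2-SVP in the gas phase.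

Next, the level that keeps the basis set, B3LYP/def2-SVP. Its barrier comes out as a 16.9 kcal/mol barrier above the separated molecules, in electronic energy at B3LYP/def2-SVP//B3LYP-D3(BJ)/def2-SVP in the gas phase. Going from B3LYP-D3(BJ)/def2-SVP to B3LYP/def2-SVP//B3LYP-D3(BJ)/def2-SVP, in electronic energy in the gas phase, raises the barrier, counted from the separated molecules, by 3.9 kcal/mol. Beside that barrier stands a -49.1 kcal/mol reaction energy between the separate, relaxed molecules of the two sides, in electronic energy at B3LYP/def2-SVP//B3LYP-D3(BJ)/def2-SVP in the gas phase.

The remaining single point is at M06-2X/def2-TZVP. The barrier there is a 28.8 kcal/mol barrier above the separated molecules, in electronic energy at M06-2X/def2-TZVP//B3LYP-D3(BJ)/def2-SVP in the gas phase. The two sides of the step stand at a -54.7 kcal/mol reaction energy between the separate, relaxed molecules of the two sides, in electronic energy at M06-2X/def2-TZVP//B3LYP-D3(BJ)/def2-SVP in the gas phase. Going from B3LYP-D3(BJ)/def2-SVP to M06-2X/def2-TZVP//B3LYP-D3(BJ)/def2-SVP, in electronic energy in the gas phase, raises the barrier, counted from the separated molecules, by 15.8 kcal/mol. Outside that comparison, ωB97M-V/def2-TZVP, which benchmarks usually find more accurate, gives this step a barrier of 24.8 kcal/mol on the same geometries.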